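`[Pd+:2](<-[P:6](c1ccccc1)(c1ccccc1)c1ccccc1)(<-[OH:3][B-:5](O)([c:1]1sccc1)O)[c:4]1ncn(-c2ccc(cc2)S(=O)(=O)N)c1-c1ccccc1`

The imidazole ring stays on Pd2 through C4 on both sides of the step, its phenyl group and its sulfonamide-carrying aryl group untouched, and P6 stays on Pd2 as well. Here is the step: `[Pd+:2](<-[P:6](c1ccccc1)(c1ccccc1)c1ccccc1)(<-[OH:3][B-:5](O)([c:1]1sccc1)O)[c:4]1ncn(-c2ccc(cc2)S(=O)(=O)N)c1-c1ccccc1>>[Pd:2](<-[OH:3][B:5](O)O)([c:1]1cccs1)([c:4]1c(n(-c2ccc(cc2)S(=O)(=O)N)cn1)-c1ccccc1)<-[P:6](c1ccccc1)(c1ccccc1)c1ccccc1`. The step is the transmetalation of an aryl boronate to palladium. On the start side Pd2 carries C4, P6 and O3 and holds the positive charge, while B5 holds the negative charge and carries O3, two hydroxyl groups and a thienyl ring. Behind the geometries and energies stands OrbMol v2, a neural network potential. Pd2-C1 forms and C1-B5 breaks. At the start C1 is bound to B5 and already reaches the fourth site on Pd2. P6 belongs to triphenylphosphine. On the end side B5 has lost its charge and keeps O3 and both hydroxyl groups, and O3 still gives both electrons to Pd2.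

The forecaster read the start as a cationic palladium centre paired internally with a tetrahedral boronate, whose anionic boron left its carbon bond weakened and polarised towards the metal. With the electron-rich thienyl ring already touching Pd2 through its pi face, the forecaster saw no ligand needing to leave and no site needing to open, so little reorganisation seemed necessary. The step looked like a slide of C1 from boron to palladium through a four-membered ring, where the lost boron bond and the ring strain were the main costs, partly repaid by the growing metal bond. The forecaster judged the energy clearly downhill, since charge separation collapsed in the gas phase, a strong metal-aryl bond replaced a weakened boronate bond, and boron ended planar and neutral, helped by oxygen donation. Against that it counted the weak dative link left from O3 and the cost of C1 lying opposite the phosphine. For the saddle it pictured an early to middling structure, with the forming bond already near its final length and the breaking bond only partly stretched.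

Energies first, then geometry. Numbers mean gas-phase electronic energy, measured from the starting minimum. The step costs a 10.2 kcal/mol barrier. The path began from one initial conformer. On the barrier the forecaster said 10.0 kcal/mol, which is 0.2 kcal/mol too low. The step ends 2.3 kcal/mol below its start, and the same profile holds a barrier of 12.5 kcal/mol for the way back. For the end minus the start the guess stood at -16.0 kcal/mol, 13.7 kcal/mol too low.

Now the geometry, atom by atom. At the transition state the four atoms on Pd2 pair off, C1 across from P6 and O3 across from C4. Pd2-C1 is 2.14 Å at the transition state, against 2.33 Å in the form it leaves and 2.03 Å in the form it reaches. The guess for the forming bond at the transition state, 2.17 Å, proved 0.03 Å too long. In the form it leaves C1-B5 is 1.65 Å, at the transition state 2.00 Å. The guess for the breaking bond at the transition state, 1.90 Å, turned out 0.10 Å too short. Next comes the four-membered ring, with corners Pd2, O3, B5 and C1. In the form it leaves the angle C1-Pd2-O3 is 69°, at the transition state 79°, in the form it reaches 90°. B5-O3 is 1.54 Å in the form it leaves, 1.47 Å in the transition structure and 1.39 Å in the form it reaches. In the form it leaves Pd2-O3 is 2.12 Å, at the saddle point 2.15 Å. The potential aims to copy ωB97M-V in def2-TZVPD. One last contact for my notes: at the saddle point Pd2-P6 stands at 2.29 Å; it is 2.25 Å in the form it leaves and 2.34 Å in the form it reaches. No further arrangement of the groups round palladium was computed.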